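Start with what you can read off the drawing, `CCC[C@H:1]1[CH2:6][O:2][C:9]1=O`. The molecule is a single four-membered ring. Walk round it and you meet C1, C6, O2 and C9. C1 carries the propyl group and one hydrogen. C6 is a plain methylene with two hydrogens. O2 is the ring oxygen, bonded to C6 on one side and to C9 on the other. C9 carries the carbonyl oxygen outside the ring and is bonded back to C1. What can you do with such a ring? You can cut it across into two pieces, and there are two ways to make the cut.

One way is the loss of carbon dioxide, `CCC[C@H:1]1[CH2:6][O:2][C:9]1=O>>CCC[CH:1]=[CH2:6].O=[C:9]=[O:2]`. On this path C1-C9 breaks and C6-O2 breaks. C1-C6 rises to a double bond, and O2-C9 gains double-bond character. The propyl group ends up on the alkene, and C9 leaves with both of its oxygens. The other way is the loss of a ketene, `CCC[C@@H:1]1[CH2:6][O:2][C:9]1=O>>CCC[CH:1]=[C:9]=O.[CH2:6]=[O:2]`. Either enantiomer can take either path, though this path happens to be drawn from the mirror image of the reactant above. Here C1-C6 breaks and O2-C9 breaks. C1-C9 rises to a double bond, and C6-O2 rises to a double bond. The propyl group stays on the ketene, and C6 leaves with O2 as formaldehyde. Each path breaks one opposite pair of ring bonds.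

Which cut would you bet on from the structures alone? The forecaster reasoned that carbon dioxide would be an exceptionally stable product. It argued that ketene and formaldehyde would be far less stable than carbon dioxide plus the alkene. It judged that formaldehyde would be a poor leaving fragment next to carbon dioxide. The forecaster expected that the loss of carbon dioxide path would have the lower barrier and that the gap between the two barriers would be clear.

For the energies, the level is ωB97M-V/def2-TZVP//B3LYP-D3(BJ)/def2-SVP in the gas phase and the energies are given in electronic energy, unless something else is named; a barrier is counted from the reactant at its lowest located minimum. The blind forecast that the loss of carbon dioxide path would have the lower barrier holds: the barrier in electronic energy above the reactant at its lowest located minimum at ωB97M-V/def2-TZVP//B3LYP-D3(BJ)/def2-SVP in the gas phase on the loss of a ketene path, 60.7 kcal/mol, is higher than that on the loss of carbon dioxide path, 44.6 kcal/mol. As to the size of the gap, the blind forecast of 12.0 kcal/mol for the gap by which the loss of carbon dioxide path would lie below the other, both barriers taken in electronic energy above the reactant at its lowest located minimum at ωB97M-V/def2-TZVP//B3LYP-D3(BJ)/def2-SVP in the gas phase, came out 4.1 kcal/mol too small.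

Now go to the saddle point of each path. How far apart have the atoms of the breaking bonds moved on the loss of carbon dioxide path? Its transition state has 1.82 Å for C1-C9 and 2.09 Å for C6-O2 at the transition state of the loss of carbon dioxide path. Bond orders come next, and the bond orders are of Wiberg's kind, in the IAO basis, at B3LYP-D3(BJ)/def2-SVP. C1-C9 has made 45% of its change in bond order at the transition state of the loss of carbon dioxide path, and C6-O2 has made 73% of its change in bond order.

Turn now to the loss of a ketene path. There the transition state has 2.27 Å for C1-C6 and 1.84 Å for O2-C9 at the transition state of the loss of a ketene path. On the same measure, C1-C6 has made 65% of its change in bond order, and O2-C9 has made 64% of its change in bond order.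

Where does that leave the two paths? Set them side by side: the loss of carbon dioxide path is favoured over the loss of a ketene path, of the paths computed, and the barrier in electronic energy above the reactant at its lowest located minimum at ωB97M-V/def2-TZVP//B3LYP-D3(BJ)/def2-SVP in the gas phase of the loss of a ketene path lies 16.1 kcal/mol above that of the loss of carbon dioxide path.

Where do the two transition states differ? Take the balance between the two breaking bonds of each path. At the transition state of the loss of carbon dioxide path, C1-C9 is less advanced than C6-O2, while at the transition state of the loss of a ketene path, C1-C6 and O2-C9 are about equally far along. And what is their place on the way from reactant to products? The transition state of the loss of carbon dioxide path is central, and the transition state of the loss of a ketene path is late.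

How do the product sides compare? The reaction energy in electronic energy between the separate, relaxed molecules of the two sides at ωB97M-V/def2-TZVP//B3LYP-D3(BJ)/def2-SVP in the gas phase on the loss of carbon dioxide path, -9.5 kcal/mol, is lower than that on the loss of a ketene path, 38.4 kcal/mol.

One last pair of barriers completes the comparison: the barrier in electronic energy above the reactant at its lowest located minimum at B3LYP-D3(BJ)/def2-SVP in the gas phase on the loss of a ketene path, 56.9 kcal/mol, is higher than that on the loss of carbon dioxide path, 40.7 kcal/mol.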